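`C[NH:8]O.C[CH2:2][C:5](=O)O`

Which of C2-H8, C5-N8, N8-H8 and C2-C5 form, and which break, in `C[NH:8]O.C[CH2:2][C:5](=O)O>>C[CH3:2].C[N:8](O)[C:5](=O)O`? The steps of one class all share one pattern of changing bonds between the same elements; in this step a carbon-hydrogen bond forms, a carbon-nitrogen bond forms, a carbon-carbon bond breaks and a hydrogen-nitrogen bond breaks; the members are steps that start from two molecules, taken from a public data set and computed anew. For the class it counts which bonds change and which of them share an atom, nothing else in the molecules; no member has more than 10 non-hydrogen atoms.

What are the two reactants? The first is a hydroxylamine: N8 carries a methyl group, a hydroxyl group and H8. The second is propanoic acid. Its carboxyl carbon, C5, bears a carbonyl oxygen and a hydroxyl group and is bonded to C2, a methylene carbon that also bears a methyl group. Neither molecule has a formal charge.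

What is lost from these two molecules? The N8-H8 bond breaks, which takes H8 off the nitrogen. The C2-C5 bond breaks, which parts the carboxyl carbon from the ethyl fragment.

What shape do the reacting atoms take on the way? At the saddle point, C2, C5, N8 and H8 form a ring of four atoms.

What is new in the products? The C2-H8 bond forms and gives ethane, in which C2 now bears three hydrogens and the methyl group. The C5-N8 bond forms and gives a carbamic acid, in which N8 now bears the carboxyl carbon beside its methyl and hydroxyl groups.

The geometries come from B3LYP-D3(BJ)/def2-SVP; the barriers, electronic energies in the gas phase, count from the separated molecules. This step's barrier is 69.7 kcal/mol at B3LYP/def2-SVP and 63.7 kcal/mol at B3LYP-D3(BJ)/def2-SVP: it moves by -6.0 kcal/mol. In its class, 90 steps computed alike, the same change comes to -6.2 kcal/mol in the median and to between -7.7 kcal/mol and -4.5 kcal/mol in eight of ten: this step lies inside that span. What carries over to a next step computed alike is the barrier at B3LYP/def2-SVP plus the class's median, with an allowance of 1.7 kcal/mol, as an estimate of the barrier at B3LYP-D3(BJ)/def2-SVP: of the steps counted, eight of ten or more bear that out. This step's own barriers, 69.7 kcal/mol at B3LYP/def2-SVP and 63.7 kcal/mol at B3LYP-D3(BJ)/def2-SVP, differ by 6.0 kcal/mol; with the median added the sum reads 63.5 kcal/mol and misses by 0.2 kcal/mol: within the allowance. This step is one of the 90 steps counted.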